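Which bonds have to be made and broken in `C/[N+:3]([CH2-:2])=[CH:1]/C.CC(=O)O[CH:9]=[CH2:8]>>CC(=O)O[C@H:9]1[C@H:1](C)[N:3](C)[CH2:2][CH2:8]1`?

The step drawn here, read from left to right, is a 1,3-dipolar cycloaddition of an azomethine ylide to an alkene.

Two bonds form, C1-C9 and C2-C8, and no drawn bond breaks outright. C1-N3 drops to a single bond, and C9-C8 drops to a single bond as well.

What does the ylide bring to these changes? It is a chain of three atoms: C1, N3 and C2. N3 carries the formal positive charge and a methyl group, and it is double-bonded to C1. C1 bears a methyl group and one hydrogen. C2 is a methylene end with the formal negative charge, joined to N3 by a single bond as drawn.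

What does the alkene bring? It is vinyl acetate. C9 and C8 share the double bond. C9 bears the acetate oxygen and one hydrogen, and C8 is a terminal methylene.

Which end meets which? C1, the carbon with the methyl group, bonds to C9, the carbon with the acetate oxygen. C2 bonds to C8, one methylene end to the other. At the saddle point the reacting atoms C1, N3, C2, C8 and C9 form a ring of five atoms, and the transition state is endo.

What is new in the product? A saturated five-membered ring, a pyrrolidine, has closed, and no formal charge remains. N3 is now a neutral amine nitrogen with its methyl group. C1 and C9 are neighbouring stereocentres, each with one hydrogen, C1 with its methyl group and C9 with its acetate oxygen.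

The geometries come from B3LYP-D3(BJ)/def2-SVP; the barriers, electronic energies in the gas phase, count from the complex of the two partners. Counted from the separated molecules this step's barrier at M06-2X/def2-TZVP is negative, -0.8 kcal/mol: the two first bind to a complex 5.9 kcal/mol below them, and the saddle point still lies below where they started; so the barriers here count from that complex.

From M06-2X/def2-TZVP to ωB97M-V/def2-TZVP this step's barrier goes from 5.1 kcal/mol to 4.8 kcal/mol: by -0.3 kcal/mol. Its class, 308 steps computed alike, has a median of -0.3 kcal/mol for that change, with eight of ten from -0.6 kcal/mol to +0.2 kcal/mol: this step lies inside that span. Between M06-2X/def2-TZVP and ωB97M-V/def2-TZVP the class's median move is small, -0.3 kcal/mol: on a next step of this class computed alike it is the allowance that counts: 0.5 kcal/mol around the barrier at M06-2X/def2-TZVP with the median added, as in eight of ten or more of these steps. For this step the sum is 4.8 kcal/mol and the barrier at ωB97M-V/def2-TZVP 4.8 kcal/mol: 0.0 kcal/mol apart, within the allowance; taken as it is, the barrier at M06-2X/def2-TZVP misses that at ωB97M-V/def2-TZVP by 0.3 kcal/mol; this step is itself among the 308 steps counted.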